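`C[C:5]1([C:6](N)(N)[CH3:2])[N:7]=[N:8]1`

Bonds to track: N7-H2 forms, C2-H2 breaks, C5-C6 breaks. That is the whole skeleton of the step `C[C:5]1([C:6](N)(N)[CH3:2])[N:7]=[N:8]1>>C[C:5]1=[N:8][NH:7]1.N[C:6](N)=[CH2:2]`.

Reading the reactant `C[C:5]1([C:6](N)(N)[CH3:2])[N:7]=[N:8]1`: C5 is the ring carbon of the three-membered ring with N7 and N8, and it carries a methyl group plus C6. C6 holds two amino groups and the methyl carbon C2, whose hydrogen H2 is the one that moves. H2 goes to N7. Once C5-C6 is lost, the molecule falls into two fragments, `C[C:5]1=[N:8][NH:7]1` and `[CH2:2]=[C:6](N)N`. In the drawings C6-C2 rises to a double bond, C5-N8 rises to a double bond, and N7-N8 drops to a single bond. At the saddle point the reacting atoms form a ring of five atoms: H2, C2, C6, C5, N7.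

The saddle point and the minima on both sides were optimised at B3LYP-D3(BJ)/def2-SVP in the gas phase; the other levels are single points on those structures. Note to self on conventions: unless something else is named, an energy here is an electronic energy at B3LYP-D3(BJ)/def2-SVP in the gas phase, and a barrier is counted from the minimum at the reactant end of the path.

Questions for these notes: how does the barrier move when the level is changed, and in which direction for each level? How high is it at each one?

Shifts before absolute values, going through the levels by name. Dropping the dispersion term while keeping the basis set: in electronic energy in the gas phase, the change from B3LYP-D3(BJ)/def2-SVP to B3LYP/def2-SVP//B3LYP-D3(BJ)/def2-SVP moves the barrier, counted from the minimum at the reactant end of the path, by 0.3 kcal/mol, which counts as about the same. Next level in the row: in electronic energy in the gas phase, the change from B3LYP-D3(BJ)/def2-SVP to M06-2X/def2-TZVP//B3LYP-D3(BJ)/def2-SVP raises the barrier, counted from the minimum at the reactant end of the path, by 8.8 kcal/mol. And the remaining one: in electronic energy in the gas phase, the change from B3LYP-D3(BJ)/def2-SVP to ωB97M-V/def2-TZVP//B3LYP-D3(BJ)/def2-SVP raises the barrier, counted from the minimum at the reactant end of the path, by 9.8 kcal/mol.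

Now the barriers themselves, same order of levels. The calculation gives this: keeping the structures of the saddle point and of the minima on both sides as B3LYP-D3(BJ)/def2-SVP gave them, the barrier in electronic energy above the minimum at the reactant end of the path in the gas phase is 68.0 kcal/mol at B3LYP-D3(BJ)/def2-SVP, 68.3 kcal/mol at B3LYP/def2-SVP, 76.8 kcal/mol at M06-2X/def2-TZVP and 77.8 kcal/mol at ωB97M-V/def2-TZVP.

The reaction energies get their own paragraph. At the geometry's own level the calculation gives a reaction energy of 26.0 kcal/mol in electronic energy between the minima at the two ends of the path at B3LYP-D3(BJ)/def2-SVP in the gas phase. Then comes a reaction energy of 24.4 kcal/mol in electronic energy between the minima at the two ends of the path at B3LYP/def2-SVP//B3LYP-D3(BJ)/def2-SVP in the gas phase. After that the calculation gives a reaction energy of 29.5 kcal/mol in electronic energy between the minima at the two ends of the path at M06-2X/def2-TZVP//B3LYP-D3(BJ)/def2-SVP in the gas phase. To close the row, it gives a reaction energy of 29.5 kcal/mol in electronic energy between the minima at the two ends of the path at ωB97M-V/def2-TZVP//B3LYP-D3(BJ)/def2-SVP in the gas phase.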